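`C[C:8](=O)[N:6](C)/[CH:3]=[N:7]/c1cccnc1`

An acetyl group and a methyl group sit on N6, and a pyridine ring sits on N7, in `C[C:8](=O)[N:6](C)/[CH:3]=[N:7]/c1cccnc1>>C[C:8](=O)[N:7](c1cccnc1)/[CH:3]=[N:6]/C`.

The step drawn here, read from left to right, is a 1,3-shift of an acyl group between the two nitrogens of an amidine.

What does the reactant hold around these two nitrogens? N6 has three single bonds: to C3, to the methyl carbon and to the acetyl carbon C8. C3 carries one hydrogen and a double bond to N7. N7 is joined to the pyridine ring through the ring carbon one atom removed from the ring nitrogen. C8 bears a methyl group and a carbonyl oxygen.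

Which bonds change between the labelled atoms? C8-N7 forms and C8-N6 breaks. N6-C3 rises to a double bond, and C3-N7 drops to a single bond.

What is new in the product? N7 carries the acetyl group next to the pyridine ring, and N6 carries the methyl group as its one substituent beyond C3.

Barriers from the reactant at its lowest located minimum, in electronic energy, in the gas phase, on geometries optimised at B3LYP-D3(BJ)/def2-SVP.

This step's barrier reads 42.9 kcal/mol at M06-2X/def2-TZVP and 41.1 kcal/mol at ωB97M-V/def2-TZVP, a move by -1.8 kcal/mol.

In its class 86 steps are computed alike, median move -1.8 kcal/mol; between -2.2 kcal/mol and -1.4 kcal/mol fall eight of ten moves: this step lies inside that span.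

For a next step of this class computed alike, add the class's median to its barrier at M06-2X/def2-TZVP and allow 0.4 kcal/mol either way for the barrier at ωB97M-V/def2-TZVP: eight of ten or more of the steps counted came within the allowance.

With no median added, this step's two barriers, 42.9 kcal/mol and 41.1 kcal/mol, are 1.8 kcal/mol apart; the class's median added gives a sum of 41.1 kcal/mol, 0.0 kcal/mol away: within the allowance.

This step is one of the 86 steps counted.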